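Let us start with what stands on the board: `C[Si](C)(C)[c:5]1[cH:1][cH:9]o[cH:7]1` and `FC(F)[CH:6]=[O:4]`. In the first molecule the trimethylsilyl group sits on C5. C5 is bonded to C7 and to C1, and C1 is bonded to C9. The ring oxygen joins C7 and C9, and these are the two ring carbons that take up new bonds. In the second molecule C6 carries a hydrogen and the difluoromethyl group, and it is double-bonded to O4.

We can lay the aldehyde across the ring in two senses. On the para paths C9-C6 and C7-O4 form, as in `C[Si](C)(C)[c:5]1[cH:1][cH:9]o[cH:7]1.FC(F)[CH:6]=[O:4]>>C[Si](C)(C)[C:5]1=[CH:1][C@@H:9]2O[C@H:7]1[O:4][C@H:6]2C(F)F`. On the meta paths C7-C6 and C9-O4 form, as in `C[Si](C)(C)[c:5]1[cH:1][cH:9]o[cH:7]1.FC(F)[CH:6]=[O:4]>>C[Si](C)(C)[C:5]1=[CH:1][C@H:9]2O[C@@H:7]1[C@H:6](C(F)F)[O:4]2`. Each sense comes in an exo and an endo form, and we call the four paths exo para, exo meta, endo meta and endo para. In every product C1-C5 rises to a double bond and C6-O4 drops to a single bond. In each case the reacting atoms form a ring of six atoms at the transition state.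

What would we look for from the structures alone? The forecaster reasoned that the silyl group on C5 would get in the way at C7, and that C6 would seek the remote C9. It also reasoned that the carbon-carbon bond would form ahead of the carbon-oxygen bond, and that positive character would gather on the ring carbon waiting for O4. The forecaster thought that on the para paths this carbon would be C7, and took it, probably mistakenly, to be stabilised by the carbon-silicon bond, which in fact lies near the ring plane and overlaps poorly with the p orbital on C7. The forecaster judged that both effects would put para below meta. The forecaster argued that the aldehyde would give the endo forms little help, and that exo should be slightly favoured in the para pair. The forecaster reasoned that the endo difluoromethyl group would be pushed toward the silyl side in the meta pair, and that endo meta would be the worst of the four.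

The setting, unless another is named: electronic energy, ωB97M-V/def2-TZVP//B3LYP-D3(BJ)/def2-SVP, the gas phase, with a barrier measured from the separated molecules. On the four barriers, the blind forecast that the barriers would rise in the order the exo para path, the endo para path, the exo meta path and the endo meta path stays open: the calculation does not settle it: in rising order of the barrier in electronic energy above the separated molecules at ωB97M-V/def2-TZVP//B3LYP-D3(BJ)/def2-SVP in the gas phase: the endo para path, 16.1 kcal/mol, and the endo meta path, 16.3 kcal/mol, and the exo meta path, 16.7 kcal/mol, and the exo para path, 16.8 kcal/mol, about the same.

Now we go to the saddle points, and one term needs fixing: by bond order is meant the Wiberg bond order in the IAO basis, by charge the IAO charge, at B3LYP-D3(BJ)/def2-SVP. The optimised exo para structure has C9-C6 at 1.84 Å and C7-O4 at 2.05 Å at the transition state of the exo para path, and C9-C6 is further along than C7-O4 at the transition state of the exo para path. On the exo meta path we find C7-C6 at 1.83 Å and C9-O4 at 2.06 Å at the transition state of the exo meta path, and C7-C6 is further along than C9-O4 at the transition state of the exo meta path. The endo meta path shows C7-C6 at 1.84 Å and C9-O4 at 2.05 Å at the transition state of the endo meta path, and at the transition state of the endo meta path, C7-C6 is further along than C9-O4. The endo para path has C9-C6 at 1.84 Å and C7-O4 at 2.03 Å at the transition state of the endo para path, and C9-C6 is further along than C7-O4 at the transition state of the endo para path. As for where the saddle points stand along the paths, the transition state is central in all four paths.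

Next we write down the charge on O4. The exo para path has a charge of -0.50 e on O4 at the transition state of the exo para path, and the exo meta path has a charge of -0.49 e on O4 at the transition state of the exo meta path. The endo meta path has a charge of -0.49 e on O4 at the transition state of the endo meta path, and the endo para path has a charge of -0.50 e on O4 at the transition state of the endo para path.

Back to the energies, beginning with the two endo paths: the barrier in electronic energy above the separated molecules at ωB97M-V/def2-TZVP//B3LYP-D3(BJ)/def2-SVP in the gas phase of the endo para path and that of the endo meta path lie 0.2 kcal/mol apart, which counts as about the same. The endo para path and the endo meta path lie too close to name a winner. For the para pair, the barrier in electronic energy above the separated molecules at ωB97M-V/def2-TZVP//B3LYP-D3(BJ)/def2-SVP in the gas phase of the endo para path and that of the exo para path lie 0.7 kcal/mol apart, which counts as about the same. Across the pair with mixed labels, the barrier in electronic energy above the separated molecules at ωB97M-V/def2-TZVP//B3LYP-D3(BJ)/def2-SVP in the gas phase of the exo meta path and that of the endo para path lie 0.6 kcal/mol apart, which counts as about the same. The whole series spans a range of 0.7 kcal/mol between the lowest and the highest value of the barrier in electronic energy above the separated molecules at ωB97M-V/def2-TZVP//B3LYP-D3(BJ)/def2-SVP in the gas phase in the series.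

What about the products? The exo para path comes to a reaction energy of -6.1 kcal/mol in electronic energy between the separate, relaxed molecules of the two sides at ωB97M-V/def2-TZVP//B3LYP-D3(BJ)/def2-SVP in the gas phase on the exo para path. For the exo meta path we write a reaction energy of -6.5 kcal/mol in electronic energy between the separate, relaxed molecules of the two sides at ωB97M-V/def2-TZVP//B3LYP-D3(BJ)/def2-SVP in the gas phase on the exo meta path. The endo meta path comes to a reaction energy of -5.5 kcal/mol in electronic energy between the separate, relaxed molecules of the two sides at ωB97M-V/def2-TZVP//B3LYP-D3(BJ)/def2-SVP in the gas phase on the endo meta path. The endo para path has a reaction energy of -5.2 kcal/mol in electronic energy between the separate, relaxed molecules of the two sides at ωB97M-V/def2-TZVP//B3LYP-D3(BJ)/def2-SVP in the gas phase on the endo para path.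

Last, we put the barriers from the geometry optimisations on the board. The exo para path has a barrier of 13.9 kcal/mol in electronic energy above the separated molecules at B3LYP-D3(BJ)/def2-SVP in the gas phase on the exo para path. Next to it stands a barrier of 13.8 kcal/mol in electronic energy above the separated molecules at B3LYP-D3(BJ)/def2-SVP in the gas phase on the exo meta path. Then we write a barrier of 12.6 kcal/mol in electronic energy above the separated molecules at B3LYP-D3(BJ)/def2-SVP in the gas phase on the endo meta path. The fourth entry is a barrier of 13.4 kcal/mol in electronic energy above the separated molecules at B3LYP-D3(BJ)/def2-SVP in the gas phase on the endo para path.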